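Student: If I quote a barrier for this rearrangement, how much does the number depend on the level it was taken at?

Tutor: Let us begin with the bonds. In `CO[C:3]([O:1][C@H:7](C)[CH:8]=[CH2:4])=[CH2:5]` one bond has to be made and one has to be given up: C5-C4 forms, and O1-C7 breaks. Read the chain of atoms between them: C5 is doubly bonded to C3, C3 carries O1, O1 is attached to C7, C7 is attached to C8, and C8 is doubly bonded to C4. The two methylene ends, C5 and C4, are the ones that have to meet. Around them the drawn bonds shift. C3-O1 rises to a double bond, and C7-C8 rises to a double bond. C5-C3 drops to a single bond, and C8-C4 drops to a single bond. What comes out is the methyl ester `CO[C:3](=[O:1])[CH2:5][CH2:4]/[CH:8]=[CH:7]/C`, with the new alkene between C8 and C7.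

At the saddle point the reacting atoms form a ring of six atoms, in a chair shape. That saddle point and the minima on both sides of it were optimised at B3LYP-D3(BJ)/def2-SVP in the gas phase; every other level named below is a single point on those geometries.

Now your question splits into smaller ones. How high is the barrier at the level that found the geometries? What do the other two levels give for it? And what does each give for the reaction energy?

Before any energy, the convention: barriers are counted from the reactant at its lowest located minimum; unless something else is named they are given in electronic energy, in the gas phase, at B3LYP-D3(BJ)/def2-SVP.

For the step at the geometries' own level the result is a barrier in electronic energy above the reactant at its lowest located minimum at B3LYP-D3(BJ)/def2-SVP in the gas phase that comes to 17.8 kcal/mol. Beside it stands a reaction energy of -36.0 kcal/mol in electronic energy between the separate, relaxed molecules of the two sides at B3LYP-D3(BJ)/def2-SVP in the gas phase.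

Next take the level with the related name. Here the single points yield a barrier in electronic energy above the reactant at its lowest located minimum at B3LYP/6-31G(d)//B3LYP-D3(BJ)/def2-SVP in the gas phase that comes to 18.1 kcal/mol. As for the shift, set against B3LYP-D3(BJ)/def2-SVP, B3LYP/6-31G(d)//B3LYP-D3(BJ)/def2-SVP moves the barrier, counted from the reactant at its lowest located minimum, by 0.3 kcal/mol, which counts as about the same, both in electronic energy in the gas phase. The two sides of the step are separated by a reaction energy of -38.5 kcal/mol in electronic energy between the separate, relaxed molecules of the two sides at B3LYP/6-31G(d)//B3LYP-D3(BJ)/def2-SVP in the gas phase.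

Then comes the third level. Its single points lead to a barrier in electronic energy above the reactant at its lowest located minimum at ωB97X-D/def2-SVP//B3LYP-D3(BJ)/def2-SVP in the gas phase that comes to 23.8 kcal/mol, and to a reaction energy of -38.0 kcal/mol in electronic energy between the separate, relaxed molecules of the two sides at ωB97X-D/def2-SVP//B3LYP-D3(BJ)/def2-SVP in the gas phase. Set against B3LYP-D3(BJ)/def2-SVP, ωB97X-D/def2-SVP//B3LYP-D3(BJ)/def2-SVP raises the barrier, counted from the reactant at its lowest located minimum, by 6.0 kcal/mol, both in electronic energy in the gas phase.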